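I write the step down: `Cl/[CH:3]=[CH:5]/[CH:8]=[O:1].CO/[CH:7]=[CH:9]/C>>CO[C@H:7]1[O:1][CH:8]=[CH:5][C@@H:3](Cl)[C@@H:9]1C`. The forecaster thought of the aldehyde as a four-atom heterodiene running through O1, C8, C5 and C3. The forecaster pictured the enol ether as the two-carbon partner through C7 and C9. It reasoned that the chloro group and the carbonyl should make the four-atom unit electron-poor. It reasoned that the methoxy group should make the alkene electron-rich. The forecaster concluded that electrons should flow from the enol ether into the heterodiene. The forecaster argued that this polarization should decide how unevenly the two bonds grow. The forecaster inferred that C9 should be the nucleophilic end and should pair with the electrophilic terminus C3. It expected C3-C9 to be advanced at the transition state. The forecaster reasoned that the methoxy oxygen on C7 should stabilize the positive charge building there. It expected O1-C7 to trail C3-C9 and to stay long. The forecaster judged that the strong pairing should fix the height of the barrier and guessed a figure for it. It guessed a length for each of the two forming bonds. The forecaster concluded that the transition state should be early, with the reactant pi systems mostly intact.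

Now I leave those thoughts and read the drawing myself. The step drawn here, read from left to right, is a hetero-Diels-Alder reaction of a heterodiene with an alkene. The donor group on the alkene sits under the heterodiene's two inner atoms, and the group on the alkene's other carbon points away from them. Partner A is `[O:1]=[CH:8]/[CH:5]=[CH:3]/Cl`, which bears O1, C3, C5 and C8, and partner B is `C/[CH:9]=[CH:7]/OC`, which bears C7 and C9. I commit to the bookkeeping now. Two bonds form, C3-C9 and O1-C7. That closes a six-membered ring of O1, C8, C5, C3, C9 and C7. C5-C8 rises to a double bond. C3-C5 drops to a single bond. C8-O1 drops to a single bond. C9-C7 drops to a single bond. The chlorine stays on C3. The methoxy group stays on C7 and the methyl group stays on C9.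

Now the saddle point. I measure the carbon-carbon contact. The optimised structure has a C3-C9 distance of 1.98 Å at the transition state. The forecast of 2.05 Å for C3-C9 came out 0.07 Å too long, which counts as a hit. Then the contact to oxygen. The same structure has an O1-C7 distance of 2.35 Å. The forecast of 2.55 Å for O1-C7 came out 0.20 Å too long. For scale, the finished ring has a C3-C9 distance of 1.54 Å at the product end of the path and an O1-C7 distance of 1.44 Å.

Next I want the bonding itself, and bond orders are Wiberg bond orders in the IAO basis and charges are IAO charges, at B3LYP-D3(BJ)/def2-SVP. The new links stand at C3-C9 with a bond order of 0.52 at the transition state and O1-C7 with a bond order of 0.19. Inside partner A I read C5-C8 with a bond order of 1.38, C3-C5 with a bond order of 1.33 and C8-O1 with a bond order of 1.51. Inside partner B I read C9-C7 with a bond order of 1.35. How far have the new bonds come? C3-C9 has made 52% of its change in bond order, and O1-C7 has made 21% of its change in bond order. The two forming bonds have made 36% of their change in bond order on average. Where on the path does that place the saddle point? The blind forecast that the transition state would be early holds: the saddle point is early.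

Now the energy, the part I cannot read off a drawing. Unless something else is named, barriers are counted from the separated molecules and given in electronic energy, in the gas phase, at ωB97M-V/def2-TZVP//B3LYP-D3(BJ)/def2-SVP. I split the climb into parts I can picture. The 20.7 kcal/mol of electronic energy to distort partner A, the 13.9 kcal/mol of electronic energy to distort partner B and the electronic interaction energy of -24.2 kcal/mol between them add up to the barrier of 10.4 kcal/mol in electronic energy above the separated molecules at B3LYP-D3(BJ)/def2-SVP in the gas phase. For the whole step I find a -35.9 kcal/mol reaction energy between the separate, relaxed molecules of the two sides, in electronic energy at ωB97M-V/def2-TZVP//B3LYP-D3(BJ)/def2-SVP in the gas phase. One height remains. The calculation arrives at a barrier that comes to 16.6 kcal/mol above the separated molecules, in electronic energy at ωB97M-V/def2-TZVP//B3LYP-D3(BJ)/def2-SVP in the gas phase. The blind forecast of 18.0 kcal/mol for the barrier in electronic energy above the separated molecules at ωB97M-V/def2-TZVP//B3LYP-D3(BJ)/def2-SVP in the gas phase came out 1.4 kcal/mol too high, which counts as a hit.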